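Let us start with what is drawn on the board, and take our time over it. The reaction in front of us is `C=C[N:3]=[N+:9]=[N-:7].COC(OC)[C:1]#[C:6]C>>C=C[n:3]1[n:9][n:7][c:1](C(OC)OC)[c:6]1C`

On the left stands the azide. N3 carries a vinyl group, and N9, the middle nitrogen, is bonded to both N3 and N7. N9 holds the formal positive charge and N7, at the far end of the chain, the formal negative one. Then comes the alkyne. C1 carries a carbon with two methoxy groups on it, and C6 carries a methyl group.

As drawn, from left to right, this step is a 1,3-dipolar cycloaddition of an azide to an alkyne.

Now we read off which atoms meet. Two bonds form, N3-C6 and N7-C1. The right-hand side shows a ring of five atoms, three nitrogens and two carbons, and it carries no formal charges as drawn. In that ring the vinyl group on N3 and the methyl group on C6 stand on neighbouring atoms, and the carbon with the two methoxy groups stands on C1, next to N7. C6-C1 is drawn as a triple bond on the left and as a ring bond on the right.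

Three things are open for us, and we take each one when the path reaches it. Two conventions go on the board at this point: what follows is electronic energy at B3LYP-D3(BJ)/def2-SVP in the gas phase, with each barrier counted from the complex of the two partners, wherever nothing else is named, and the bond orders are of Wiberg's kind, in the IAO basis.

We begin the walk from the reactant end by keeping our eyes on N3 and C6, and on N7 and C1: 24% of the way along the stretch of the path in which the bonds change, the electronic energy at B3LYP-D3(BJ)/def2-SVP in the gas phase lies 19.4 kcal/mol above the complex of the two partners; N3-C6 measures 2.31 Å (bond order 0.19), N7-C1 measures 2.19 Å (0.24).

Where does the transition state lie? The transition state lies at 30% of the stretch of the path in which the bonds change.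

How high is that transition state? The computed path has a barrier of 19.7 kcal/mol at B3LYP-D3(BJ)/def2-SVP in the gas phase, in electronic energy, above the complex of the two partners. Right beside it we write a barrier of 24.7 kcal/mol at ωB97M-V/def2-TZVP//B3LYP-D3(BJ)/def2-SVP in the gas phase, in electronic energy, above the complex of the two partners.

Is this transition state early or late? Early or late is judged here by the bond orders: on average the two forming bonds have come 22% of their way at the transition state (early under 40%, late over 60%), which makes it early; the place on the way, in per cent of the stretch, is a second measure.

The path has a single stage.

We go on along the path and return to the same pairs of atoms, N3 with C6 and N7 with C1: 50% of the way along the stretch of the path in which the bonds change, the electronic energy at B3LYP-D3(BJ)/def2-SVP in the gas phase lies 13.6 kcal/mol above the complex of the two partners; N3-C6 measures 2.07 Å (bond order 0.48), N7-C1 measures 1.83 Å (0.65).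

At 50% of that stretch the path is not yet at its end: the energy there lies 79.2 kcal/mol above the minimum at the product end of the path. For the step as a whole, the calculation arrives at a reaction energy of -65.6 kcal/mol at B3LYP-D3(BJ)/def2-SVP in the gas phase, in electronic energy, between the minima at the two ends of the path.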